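`[Pd:2](<-[P:1](C1CCCCC1)(C1CCCCC1)C1CCCCC1)([CH2:4][CH2:5]c1nc2cc(c(Br)cc2[nH]1)Br)[Br:6]`

The cyclohexyl rings on P1 and the dibromobenzimidazole on C5 stay untouched on both sides of the step, the ring system keeping its hydrogen on a ring nitrogen and both bromines on its benzene ring: `[Pd:2](<-[P:1](C1CCCCC1)(C1CCCCC1)C1CCCCC1)([CH2:4][CH2:5]c1nc2cc(c(Br)cc2[nH]1)Br)[Br:6]>>[PdH:2]<-1(<-[CH2:4]=[CH:5]1c1[nH]c2c(n1)cc(Br)c(Br)c2)(<-[P:1](C1CCCCC1)(C1CCCCC1)C1CCCCC1)[Br:6]`. In kind, the step is a beta-hydride elimination at palladium. An arrow in the drawing marks a ligand atom that lends electrons to the metal, and arrows from neighbouring carbons stand for one side-on hold. Behind both geometries and energies stands the neural network potential OrbMol v2. At the outset C4 is a methylene bonded to Pd2 and to C5, and C5 carries H5 and the ring system. In the starting complex Pd2 carries tricyclohexylphosphine and bromide. Though it is not drawn, at the start H5 and C5 are already held by Pd2, an agostic contact. As drawn, Pd2-H5 forms, and C5-H5 breaks; C5 joins Pd2 as part of the bound alkene. At the start C4 stands across Pd2 from P1, at the end the former H5 from Br6; rearranged forms were left out.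

The forecaster worked blind, with the kind of step, the drawing and a short note on the start before it, and no number. The forecaster reasoned that the C5-H5 bond already leaned into the open site on Pd2, that most of the reorganisation was therefore done, and that only a short slide of H5 from C5 to the metal remained, which pointed to a low barrier. The forecaster judged that the bulky phosphine kept the metal unsaturated and had no need to move, and that its strained pairing opposite C4 would ease as C4 became part of a side-on alkene. Bromide opposite the incoming H5 seemed to the forecaster a weak donor that suited a hydride and promised a strong new bond to the metal. The forecaster took the aromatic dibromo ring on C5 to conjugate with the forming alkene, weaken the C5-H5 bond a little and hold the alkene better to the metal, offsetting much of the cost of breaking that bond and leaving the step only slightly uphill. Last, the forecaster pictured the top as resembling the finish at the metal, with the hydride bond almost formed and C5-H5 well stretched.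

Now for the energies. OrbMol v2 imitates ωB97M-V/def2-TZVPD; a small network taught at that level on like steps corrected the electronic energies. Zero-point energy is missing from the electronic energies, and a hydrogen moves in this step. Energies are gas-phase electronic energy, measured from the starting form. The step takes a climb of 1.7 kcal/mol to the saddle point. One starting conformer stands behind the barrier. The guess of 5.0 kcal/mol for the barrier lay 3.3 kcal/mol too high. Counted from the start, the final form is 5.2 kcal/mol lower. For the end minus the start the guess came to 3.0 kcal/mol, 8.2 kcal/mol too high. One barrier of the step, forward or back, lies near the method's error.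

For the geometry, C5-H5 goes from 1.21 Å at the outset to 1.61 Å at the top; the guess for C5-H5 at the transition state, 1.50 Å, proved 0.11 Å too short. Pd2-H5 passes from 1.56 Å at the top to 1.52 Å at the finish; the guess for Pd2-H5 at the saddle, 1.61 Å, proved 0.05 Å too long. Pd2-C5 passes from 2.28 Å at the outset to 2.22 Å at the top, and Pd2-C4 stands at 2.13 Å at the top, against 2.01 Å at the outset and 2.33 Å at the finish. Pd2-P1 is 2.39 Å at the outset, 2.33 Å at the top and 2.26 Å at the finish, and C4-C5 is 1.48 Å at the outset, 1.40 Å at the top and 1.36 Å at the finish. At the top Pd2-Br6 measures 2.51 Å; it is 2.45 Å at the outset and 2.55 Å at the finish, and the angle C5-H5-Pd2 is 89° at the top and 69° at the finish.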